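`C[S:7][O:9][CH2:3][C:5]#[C:1]c1ccc(Br)cc1`

The bonds to be made and broken are C1-S7, which forms, and C3-O9, which breaks, in the reaction as drawn: `C[S:7][O:9][CH2:3][C:5]#[C:1]c1ccc(Br)cc1>>C[S@@:7](=[O:9])[C:1](c1ccc(Br)cc1)=[C:5]=[CH2:3]`. As drawn, from left to right, this step is a [2,3]-sigmatropic rearrangement of a propargylic sulfenate to an allenyl sulfoxide.

In the reactant, S7 has two neighbours: a methyl group and O9. O9 is singly bonded to the methylene carbon C3, and C3 is singly bonded to C5. C5 is joined by a triple bond to C1, which bears a para-bromophenyl ring. No atom of this molecule carries a formal charge, and its sulfur has no drawn configuration. In the product, S7 has three neighbours: the methyl group, O9 and C1, and it is drawn with a defined configuration. O9-S7 rises to a double bond, and O9 has S7 as its only neighbour. C5-C3 rises to a double bond. C1-C5, a triple bond in the reactant, is a double bond in the product. C5 bears two double bonds, to C1 and to C3, and these three carbons make up an allene. C3 is a terminal methylene group with two hydrogens, and C1 holds the aryl ring and sulfur.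

Both levels are run on one set of geometries, from B3LYP-D3(BJ)/def2-SVP; the energies are electronic, in the gas phase; reaction energies are differences between the reactant and the product, each at its lowest located minimum. This step's reaction energy reads 1.0 kcal/mol at M06-2X/def2-TZVP and -2.5 kcal/mol at ωB97M-V/def2-TZVP; the shift is -3.5 kcal/mol; the reaction energy's sign turns between the two levels. For this class (138 counted steps), the shift has a median of -2.6 kcal/mol, eight of ten from -3.4 kcal/mol to -1.9 kcal/mol; this step is among those counted and lies under that span. As to a further step of the class, take 2.6 kcal/mol off its reaction energy at M06-2X/def2-TZVP to estimate the one at ωB97M-V/def2-TZVP, allowing 0.8 kcal/mol, that span's farthest reach from its median; it is the shift's spread that the margin measures: how near either level comes to the true value is another matter. This step by the rule: 1.0 kcal/mol less 2.6 kcal/mol comes to -1.6 kcal/mol; the calculation at ωB97M-V/def2-TZVP has -2.5 kcal/mol; the two values lie 0.9 kcal/mol apart, outside the margin; if the 2.6 kcal/mol is left out, the gap comes to 3.5 kcal/mol.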